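`[CH3:6][OH:7].c1coc(C[CH:8]=[O:9])c1>>[CH2:6]=[O:7].c1coc(C[CH2:8][OH:9])c1`

`[CH3:6][OH:7].FC[CH:8]=[O:9]>>[CH2:6]=[O:7].FC[CH2:8][OH:9]`

As drawn, from left to right, either reaction is an uncatalysed transfer of two hydrogens from an alcohol to a carbonyl group.

Same in both: methanol is the alcohol, with C6 as its carbon and O7 as its oxygen, and its partner is an aldehyde whose carbonyl group is C8 and O9. Methanol hands over two hydrogens, H6 from C6 and H7 from O7. The bonds H6-C8 and H7-O9 form; H6-C6 and O7-H7 break. C6-O7 rises to a double bond and C8-O9 drops to a single bond. C8 also carries a methylene carbon, which has no label and takes no part in these bond changes. The one thing that differs is the group on that methylene carbon. In the 2-furyl member the aldehyde is furylacetaldehyde, and the group is a furan ring with one ring oxygen, attached through the ring carbon next to that oxygen. In the fluoro member the aldehyde is fluoroacetaldehyde, and the group is a single fluorine atom. In each case the group stands on the carbon next to C8, one atom away from the reacting atoms. Formaldehyde is a product of both; the other product is furylethanol in the 2-furyl member and fluoroethanol in the fluoro member.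

At 1.0 kcal/mol or less a gap counts as too close to call; either member's barrier starts from the separated molecules; the energies at both levels rest on the geometries optimised at B3LYP-D3(BJ)/def2-SVP; every barrier below is an electronic energy in the gas phase.

The 2-furyl member comes to a barrier of 24.3 kcal/mol at B3LYP/def2-SVP, the fluoro member to one of 22.9 kcal/mol, a gap of 1.4 kcal/mol with the fluoro member as the lower.

At B3LYP-D3(BJ)/def2-SVP one finds a barrier of 20.4 kcal/mol for the 2-furyl member and of 19.6 kcal/mol for the fluoro member; with 0.8 kcal/mol between the two, the barriers are too close to call.

From B3LYP/def2-SVP to B3LYP-D3(BJ)/def2-SVP the 2-furyl member's barrier moves by -3.9 kcal/mol and the fluoro member's by -3.3 kcal/mol: the gap (the fluoro member's barrier less the 2-furyl member's) goes from -1.4 kcal/mol to -0.8 kcal/mol and so moves by 0.6 kcal/mol.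

For the 250 pairs counted in this class, which 226 reactions make up, barriers move by 5.2 kcal/mol in the median, gaps by 0.6 kcal/mol, each taken without its sign; in eight of ten pairs the gap moves by 1.2 kcal/mol at most; 144 of the pairs have a gap that is called at B3LYP/def2-SVP: at B3LYP-D3(BJ)/def2-SVP the order is kept in 111 of these, turned round in none and too close to call in 33; the count takes in this pair too.

If a further pair of this class is in question, the gap at B3LYP-D3(BJ)/def2-SVP is estimated as the gap at B3LYP/def2-SVP, plus or minus 1.2 kcal/mol in eight cases of ten; against a gap's 0.6 kcal/mol, a barrier's own median move is 5.2 kcal/mol: twice as much or more; what is counted is what the change of level does to a pair's gap, not the error of either level.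

For this pair the gap's move is 0.6 kcal/mol: within the 1.2 kcal/mol that covers eight cases of ten; and the order that is called at B3LYP/def2-SVP cannot be called at B3LYP-D3(BJ)/def2-SVP.

How often such an estimate holds was counted on some computed cases of the class; for further cases it may hold less often.

Outside that comparison, on the same geometries, the more reliable ωB97M-V/def2-TZVP gives barriers of 28.7 kcal/mol for the 2-furyl member and 29.0 kcal/mol for the fluoro member.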